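`CC(C)(C)[NH2+:7][BH3-:6].O=[C:9]=[O:8]`

Let me look at what is drawn. On the left, N7 carries a tert-butyl group, B6 and two hydrogens, H7 among them. B6 carries three hydrogens, H6 among them. N7 has a formal positive charge and B6 a formal negative one. So the two hydrogens I care about sit on atoms bonded to each other. The partner is carbon dioxide, with C9 in the middle and O8 at one end. I write the step out: `CC(C)(C)[NH2+:7][BH3-:6].O=[C:9]=[O:8]>>CC(C)(C)[NH:7][BH2:6].O=[CH:9][OH:8]`.

The step drawn here, read from left to right, is a transfer of two hydrogens from an amine borane to carbon dioxide.

I read the bonds off the drawing. Two bonds form and two break. N7-H7 breaks and O8-H7 forms. B6-H6 breaks and C9-H6 forms. C9-O8 drops to a single bond. On the right, C9 holds the former H6, one oxygen by a double bond and O8 by a single bond, and O8 holds the former H7. N7 keeps the tert-butyl group and one hydrogen, and B6 keeps two hydrogens.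

The drawing takes me that far. The saddle point and the minima on both sides were optimised at B3LYP-D3(BJ)/def2-SVP, and every other level here is a single point on those geometries. Three things are open. How high is the barrier at the level of the geometry? What does each other level do to that barrier? And what energy separates the two sides, level by level?

I fix my ground now: barriers are counted from the separated molecules; unless something else is named they are given in electronic energy, in the gas phase, at B3LYP-D3(BJ)/def2-SVP.

Shifts come first, and I take the levels in pairs by basis set. I begin with the pair that shares one basis set. Set against B3LYP-D3(BJ)/def2-SVP, B3LYP/6-31G(d)//B3LYP-D3(BJ)/def2-SVP raises the barrier, counted from the separated molecules, by 6.8 kcal/mol, both in electronic energy in the gas phase. I stay on that basis set and change the level's name. Set against B3LYP-D3(BJ)/def2-SVP, M06-2X/6-31G(d)//B3LYP-D3(BJ)/def2-SVP raises the barrier, counted from the separated molecules, by 4.8 kcal/mol, both in electronic energy in the gas phase.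

Now the other basis set, and the pair of levels that use it. Set against B3LYP-D3(BJ)/def2-SVP, PBE0-D3(BJ)/def2-TZVP//B3LYP-D3(BJ)/def2-SVP raises the barrier, counted from the separated molecules, by 1.8 kcal/mol, both in electronic energy in the gas phase. One level remains. Set against B3LYP-D3(BJ)/def2-SVP, ωB97M-V/def2-TZVP//B3LYP-D3(BJ)/def2-SVP raises the barrier, counted from the separated molecules, by 7.0 kcal/mol, both in electronic energy in the gas phase.

Now the barriers themselves, in the same order. My anchor is the level of the geometry, where the calculation gives a 14.2 kcal/mol barrier in electronic energy above the separated molecules at B3LYP-D3(BJ)/def2-SVP in the gas phase. The first single point brings a 21.0 kcal/mol barrier in electronic energy above the separated molecules at B3LYP/6-31G(d)//B3LYP-D3(BJ)/def2-SVP in the gas phase. Next I write down a 19.0 kcal/mol barrier in electronic energy above the separated molecules at M06-2X/6-31G(d)//B3LYP-D3(BJ)/def2-SVP in the gas phase. On the other basis set I have a 16.0 kcal/mol barrier in electronic energy above the separated molecules at PBE0-D3(BJ)/def2-TZVP//B3LYP-D3(BJ)/def2-SVP in the gas phase. The remaining entry is a 21.2 kcal/mol barrier in electronic energy above the separated molecules at ωB97M-V/def2-TZVP//B3LYP-D3(BJ)/def2-SVP in the gas phase.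

That leaves the two ends of the step, with all four molecules relaxed apart. I keep the same order. The level of the geometry has a 0.6 kcal/mol reaction energy in electronic energy between the separate, relaxed molecules of the two sides at B3LYP-D3(BJ)/def2-SVP in the gas phase. Then I note a 0.5 kcal/mol reaction energy in electronic energy between the separate, relaxed molecules of the two sides at B3LYP/6-31G(d)//B3LYP-D3(BJ)/def2-SVP in the gas phase. Next stands a 0.7 kcal/mol reaction energy in electronic energy between the separate, relaxed molecules of the two sides at M06-2X/6-31G(d)//B3LYP-D3(BJ)/def2-SVP in the gas phase. The other basis set brings a 1.9 kcal/mol reaction energy in electronic energy between the separate, relaxed molecules of the two sides at PBE0-D3(BJ)/def2-TZVP//B3LYP-D3(BJ)/def2-SVP in the gas phase. I close the list with a 0.4 kcal/mol reaction energy in electronic energy between the separate, relaxed molecules of the two sides at ωB97M-V/def2-TZVP//B3LYP-D3(BJ)/def2-SVP in the gas phase.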